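What do people actually mean by the barrier of this step, when several different numbers get quoted for the same reaction?

Let us begin with the drawing: `C/[CH:4]=[CH:3]/[CH:5]=[CH:6]/C.COC(=O)[C:7]#[C:8]C>>COC(=O)[C:7]1=[C:8](C)[C@H:4](C)[CH:3]=[CH:5][C@@H:6]1C`. C4 and C6 each carry a methyl group, and they are the two ends of the chain C4, C3, C5, C6. C7 carries the ester group, C8 carries a methyl group, and a triple bond joins the two. C4-C8 forms and C6-C7 forms, so two new bonds close a ring of six atoms. Along the way C3-C5 rises to a double bond, C4-C3 and C5-C6 each drop to a single bond, and C8-C7 goes from triple to double.

As drawn, from left to right, this step is a Diels-Alder reaction with an alkyne as the dienophile.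

Turning an acyl group about its bond to the alkyne carbon can give more than one saddle point, and only one of them is given here, so its barrier is not shown to be the lowest; in a check of twelve reactions of ester and ketone alkynes (b3lyp-d3bj with def2-svp, three starts each, one group turned) two or three were found, the next about as high as the lowest on ten.

Here is what one would expect from the structures alone. The forecaster reasoned that the methyl groups on C4 and C6 would make the diene electron-rich and that the ester group would make the alkyne electron-poor. It reasoned that this pairing should favour the step. It thought the methyl group on C8 would work against the step, and it argued that the diene would have to pay for reaching its s-cis shape. The forecaster judged the barrier from this balance. The forecaster reasoned that two pi bonds should give way to two sigma bonds. It expected a downhill step because the triple bond would become a double bond.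

Now to the height of the climb. The level is ωB97M-V/def2-TZVP//B3LYP-D3(BJ)/def2-SVP in the gas phase, the energies are given in electronic energy and a barrier is counted from the separated molecules, unless something else is named. Starting from the two molecules far apart, the calculation arrives at a 22.3 kcal/mol barrier in electronic energy above the separated molecules at ωB97M-V/def2-TZVP//B3LYP-D3(BJ)/def2-SVP in the gas phase. The blind forecast of 23.0 kcal/mol for the barrier in electronic energy above the separated molecules at ωB97M-V/def2-TZVP//B3LYP-D3(BJ)/def2-SVP in the gas phase lies 0.7 kcal/mol over the calculated value and counts as a hit.

That is one answer to your question, and the starting point of the count is the first thing that can differ. Two partners can first settle into a complex, and that minimum is a second place to start counting. The same saddle point then stands at a 24.2 kcal/mol barrier in electronic energy above the complex of the two partners at ωB97M-V/def2-TZVP//B3LYP-D3(BJ)/def2-SVP in the gas phase. The gap between the two zeros also has a figure of its own: counted from the complex of the two partners the barrier in electronic energy at B3LYP-D3(BJ)/def2-SVP in the gas phase is 3.3 kcal/mol higher than counted from the separated molecules. One caution: in a basis of this size each partner borrows the other's basis functions once the two are close, which lowers the complex and the transition state by a few kcal/mol against the separated molecules (basis-set superposition).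

Now hold the geometries fixed and change the method alone. Side by side, the barrier in electronic energy above the separated molecules in the gas phase, always with the saddle point and the minima on both sides as optimised at B3LYP-D3(BJ)/def2-SVP, comes to 16.4 kcal/mol at B3LYP-D3(BJ)/def2-SVP, 20.1 kcal/mol at M06-2X/6-311+G(d,p), 22.1 kcal/mol at M06-2X/def2-TZVP, 22.2 kcal/mol at ωB97X-D/6-311+G(d,p) and 22.3 kcal/mol at ωB97M-V/def2-TZVP. Each of these can also be read as a shift against the reference. For the first of them, with B3LYP-D3(BJ)/def2-SVP as the reference, M06-2X/6-311+G(d,p)//B3LYP-D3(BJ)/def2-SVP gives a barrier, counted from the separated molecules, that is 3.7 kcal/mol higher, in electronic energy in the gas phase. The next one works the same way: with B3LYP-D3(BJ)/def2-SVP as the reference, M06-2X/def2-TZVP//B3LYP-D3(BJ)/def2-SVP gives a barrier, counted from the separated molecules, that is 5.7 kcal/mol higher, in electronic energy in the gas phase. The remaining comparison reads alike, for a different functional: with B3LYP-D3(BJ)/def2-SVP as the reference, ωB97X-D/6-311+G(d,p)//B3LYP-D3(BJ)/def2-SVP gives a barrier, counted from the separated molecules, that is 5.8 kcal/mol higher, in electronic energy in the gas phase.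

Where does the step lead, once the ring has closed? The path ends with a reaction energy that comes to -58.6 kcal/mol in electronic energy between the minima at the two ends of the path at ωB97M-V/def2-TZVP//B3LYP-D3(BJ)/def2-SVP in the gas phase. The geometry's own method gives a reaction energy that comes to -57.8 kcal/mol in electronic energy between the minima at the two ends of the path at B3LYP-D3(BJ)/def2-SVP in the gas phase. The two sides as free molecules show a reaction energy that comes to -60.6 kcal/mol in electronic energy between the separate, relaxed molecules of the two sides at ωB97M-V/def2-TZVP//B3LYP-D3(BJ)/def2-SVP in the gas phase. The blind forecast of -52.0 kcal/mol for the reaction energy in electronic energy between the separate, relaxed molecules of the two sides at ωB97M-V/def2-TZVP//B3LYP-D3(BJ)/def2-SVP in the gas phase lies 8.6 kcal/mol over the calculated value.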